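In `C[N:9]=[N+:8]=[N-:2].COC(=O)[C:4](CO)=[CH2:6]>>COC(=O)[C@@:4]1(CO)[N:9](C)[N:8]=[N:2][CH2:6]1`, the left-hand molecule carries one methyl group on N9 and nothing on N2, while the right-hand molecule carries an ester group and a hydroxymethyl group on C4 and two hydrogens on C6. As drawn, from left to right, this step is a 1,3-dipolar cycloaddition of an azide to an alkene. The azide is methyl azide, `C[N:9]=[N+:8]=[N-:2]`: a chain of three nitrogens, N9, N8 and N2, with the methyl group at the N9 end, a formal plus charge on the central N8 and a formal minus charge on the terminal N2. The alkene is `[CH2:6]=[C:4](CO)C(=O)OC`, with its double bond between C4 and C6. C4 is the carbon with no hydrogen on it, and C6 is a methylene end. The ester is a methyl ester, joined to C4 through its carbonyl carbon, and the hydroxymethyl group is joined to C4 through its own carbon. Two bonds form between the molecules: N9-C4 and N2-C6 are the new bonds. N9-N8 drops to a single bond, and C4-C6 drops to a single bond. N8-N2 is drawn as a double bond on both sides of the arrow. No bond inside the ester, the hydroxymethyl group or the methyl group on N9 is made or lost. The product, `COC(=O)[C@:4]1(CO)[CH2:6][N:2]=[N:8][N:9]1C`, has a new five-membered ring of C4, N9, N8, N2 and C6, and it carries no formal charges. C4 now bears N9, C6, the ester group and the hydroxymethyl group, and it is drawn as a stereocentre; N9 bears C4, N8 and its methyl group; C6 bears N2, C4 and two hydrogens. Electronic energies in the gas phase, barriers from the separated molecules; both levels on geometries from B3LYP-D3(BJ)/def2-SVP. +6.4 kcal/mol: by so much this step's barrier moves from B3LYP-D3(BJ)/def2-SVP, 8.1 kcal/mol, to B3LYP-D3(BJ)/def2-TZVP, 14.5 kcal/mol. Over 443 steps of the class, computed alike, that change has a median of +4.2 kcal/mol; its middle eight tenths run from +3.4 kcal/mol to +5.3 kcal/mol: this step lies over the upper end of that span. A next step of this class computed alike: its barrier at B3LYP-D3(BJ)/def2-SVP plus the class's median, give or take 1.1 kcal/mol, is what to expect at B3LYP-D3(BJ)/def2-TZVP: it held in eight of ten or more of these steps. For this step the sum is 12.3 kcal/mol and the barrier at B3LYP-D3(BJ)/def2-TZVP 14.5 kcal/mol: 2.2 kcal/mol apart, outside the allowance.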